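Student: People quote several barriers for one saddle point, so which number is the barrier of this step?

Tutor: Start with the bonds in the step as drawn, `CC(C)(C)Oc1ccc(-[c:6]2[n:9][s:3][c:7](=O)[o:8]2)cc1>>CC(C)(C)Oc1ccc([C:6]#[N+:9][S-:3])cc1.O=[C:7]=[O:8]`: C6-O8 breaks and S3-C7 breaks. In the same step C7-O8 rises to a double bond, and C6-N9 is drawn as a triple bond on the right-hand side. The five-membered ring on the left comes apart into two molecules. The tert-butoxy group on the benzene ring stands outside the bonds that change. As drawn, from left to right, this step is a loss of carbon dioxide from a 1,3,4-oxathiazol-2-one to a nitrile sulfide.

Now the open questions. How high is the saddle point on the way there? How does its height read once zero-point energy, thermal terms and free energy come in? And where does the step end relative to its start?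

Before any number, fix the convention: unless something else is named, an energy here is an electronic energy at ωB97M-V/def2-TZVP on geometries from B3LYP-D3(BJ)/def2-SVP in the gas phase, and a barrier is counted from the reactant at its lowest located minimum. On that footing, the calculation finds a barrier in electronic energy above the reactant at its lowest located minimum at ωB97M-V/def2-TZVP//B3LYP-D3(BJ)/def2-SVP in the gas phase that comes to 39.9 kcal/mol. Every other kind of energy below starts from this bare electronic value.

Zero-point energy is the first move away from it. With that term included, the step has a barrier in electronic energy with zero-point energy above the reactant at its lowest located minimum at ωB97M-V/def2-TZVP//B3LYP-D3(BJ)/def2-SVP in the gas phase that comes to 37.8 kcal/mol.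

The enthalpy of activation is the enthalpy of the transition state minus that of the reactant, so it carries the zero-point energy and the thermal terms on top of the electronic energy. This step shows a barrier in enthalpy above the reactant at its lowest located minimum at ωB97M-V/def2-TZVP//B3LYP-D3(BJ)/def2-SVP in the gas phase that comes to 38.4 kcal/mol.

Then comes free energy, and the harmonic treatment gives a barrier in free energy (harmonic, 1 atm) above the reactant at its lowest located minimum at ωB97M-V/def2-TZVP//B3LYP-D3(BJ)/def2-SVP in the gas phase that comes to 36.6 kcal/mol. The low modes can also be handled after Grimme, and that treatment brings a barrier in free energy (low modes after Grimme, 1 atm) above the reactant at its lowest located minimum at ωB97M-V/def2-TZVP//B3LYP-D3(BJ)/def2-SVP in the gas phase that comes to 37.0 kcal/mol.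

The final choice is the standard state. Changing it in the harmonic treatment brings a barrier in free energy (harmonic, 1 M) above the reactant at its lowest located minimum at ωB97M-V/def2-TZVP//B3LYP-D3(BJ)/def2-SVP in the gas phase that comes to 36.6 kcal/mol. Changing it with the low modes after Grimme brings a barrier in free energy (low modes after Grimme, 1 M) above the reactant at its lowest located minimum at ωB97M-V/def2-TZVP//B3LYP-D3(BJ)/def2-SVP in the gas phase that comes to 37.0 kcal/mol.

That leaves the place where the step leads. The step has a reaction energy in electronic energy between the minima at the two ends of the path at ωB97M-V/def2-TZVP//B3LYP-D3(BJ)/def2-SVP in the gas phase that comes to 17.0 kcal/mol. The same path has a reaction energy in electronic energy between the minima at the two ends of the path at B3LYP-D3(BJ)/def2-SVP in the gas phase that comes to 8.5 kcal/mol.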